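At the reactant end of the path the chain is open, and every bond stands as drawn: `FC(F)(F)O[C:4](/[CH:3]=[CH:8]/CCC[CH:5]=[CH2:9])=[CH2:6]>>FC(F)(F)O[C:4]1=[CH:3][C@@H:8]2CCC[C@@H:5]2[CH2:9][CH2:6]1`. As drawn, from left to right, this step is an intramolecular Diels-Alder reaction.

C6 is a methylene end, double-bonded to C4, and C4 carries the oxygen of the trifluoromethoxy group. A single bond joins C4 to C3, and C3 is double-bonded to C8, with C4 and the tether drawn trans across that double bond. From C8 a tether of three methylene groups runs to C5, which is double-bonded to the methylene end C9. C6, C4, C3 and C8 make up the diene; C5 and C9 make up the double bond that meets its two ends.

Two bonds form in the drawing: C8-C5 and C6-C9. C3-C4 rises to a double bond. C8-C3 drops to a single bond, C4-C6 drops to a single bond, and C5-C9 drops to a single bond. C8 and C5 each keep one hydrogen and become the carbons that the two new rings share, while C6 and C9 stand as methylene groups in the product. The product as drawn holds a five-membered ring fused to a six-membered ring. The oxygen stays on C4, now at a ring double bond.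

Energies now enter: unless something else is named, an energy here is an electronic energy at B3LYP-D3(BJ)/def2-SVP in the gas phase, and a barrier is counted from the minimum at the reactant end of the path. As for the bonds, the bond orders are of Wiberg's kind, in the IAO basis and the charges are IAO charges. Where do C8, C5, C6 and C9 stand near the start of the stretch in which the bonds change? 3% into the stretch of the path in which the bonds change, the electronic energy at B3LYP-D3(BJ)/def2-SVP in the gas phase stands at 9.0 kcal/mol above the minimum at the reactant end of the path; C8-C5 is 2.71 Å long (bond order 0.05), C6-C9 is 2.68 Å long (0.07).

Where along that stretch does the transition state lie? The transition state lies at 45% of the stretch of the path in which the bonds change. Judged by how far the bond changes have come, the transition state is early.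

How high is that transition state? The climb to it comes out as a 19.2 kcal/mol barrier in electronic energy above the minimum at the reactant end of the path at B3LYP-D3(BJ)/def2-SVP in the gas phase. Beside it stands a 24.5 kcal/mol barrier in electronic energy above the minimum at the reactant end of the path at ωB97M-V/def2-TZVP//B3LYP-D3(BJ)/def2-SVP in the gas phase. The path has a single stage.

What has become of C8-C5 and C6-C9 near the close of that stretch? 96% into the stretch of the path in which the bonds change, the electronic energy at B3LYP-D3(BJ)/def2-SVP in the gas phase stands at 21.0 kcal/mol below the minimum at the reactant end of the path; C8-C5 is 1.77 Å long (bond order 0.89), C6-C9 is 1.62 Å long (0.96). At 96% of that stretch the path is not yet at its end: the energy there lies 17.2 kcal/mol above the minimum at the product end of the path. For the whole step, the calculation gives a -38.2 kcal/mol reaction energy in electronic energy between the minima at the two ends of the path at B3LYP-D3(BJ)/def2-SVP in the gas phase.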